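`CN(C)C(=O)[CH:5]=[N+:3]=[N-:6].NC(=O)[CH:7]=[CH2:8]`

What changes in this reaction, and how far is its barrier corrected?

Start with the ring of five reacting atoms at the saddle point, C5, N3, N6, C8 and C7, and find them in the reaction as drawn: `CN(C)C(=O)[CH:5]=[N+:3]=[N-:6].NC(=O)[CH:7]=[CH2:8]>>CN(C)C(=O)[C@@H:5]1[N:3]=[N:6][CH2:8][C@@H:7]1C(N)=O`. The step drawn here, read from left to right, is a 1,3-dipolar cycloaddition of a diazo compound to an alkene.

The diazo compound is `CN(C)C(=O)[CH:5]=[N+:3]=[N-:6]`. Its reacting chain runs C5, N3, N6. C5 is joined to N3 by a double bond, and N3 is joined to N6 by a second double bond. N3 carries the formal positive charge and N6 the formal negative charge. Beyond the chain, C5 bears one hydrogen and a dimethylamide group, bound through its carbonyl carbon. N6 bears no group at all, and neither does N3.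

The alkene is `[CH2:8]=[CH:7]C(N)=O`. Its double bond is C7-C8. C7 bears one hydrogen and a primary amide group, also bound through its carbonyl carbon, and C8 is a methylene end with two hydrogens. Each partner therefore brings one amide group, and in each the group stands on a carbon that takes part in the reaction.

Two bonds form, and each joins one end of the chain to one end of the alkene. C5-C7 is the new bond between the two carbons that bear the amide groups. N6-C8 is the new bond between the negatively charged nitrogen and the methylene end. C5-N3 drops to a single bond, and C7-C8 drops to a single bond. N3-N6 is drawn as a double bond on both sides of the arrow.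

The product, `CN(C)C(=O)[C@@H:5]1[N:3]=[N:6][CH2:8][C@@H:7]1C(N)=O`, has one new ring, closed by those two new bonds, and it carries no formal charge. C5 and C7 are neighbours in that ring; each bears one hydrogen and its amide group, and each is drawn as a stereocentre. C8 bears two hydrogens and links C7 to N6.

Both barriers count from the separated molecules, at B3LYP-D3(BJ)/def2-SVP, with geometries and harmonic frequencies of that level, as ideal gases at 298.15 K and 1 atm each; in this class two molecules meet at the saddle point. A Gibbs free energy of activation adds to the electronic barrier the changes in zero-point energy, thermal enthalpy and, times minus the temperature, entropy. 7.1 kcal/mol in electronic energy, 23.8 kcal/mol in free energy: a correction of +16.7 kcal/mol. By itself the entropy term is +15.5 kcal/mol: two molecules that moved freely are one unit at the saddle point, and that motion is now vibration. Over 641 counted reactions of the class: a median of +14.4 kcal/mol, +13.4 kcal/mol to +15.5 kcal/mol for four in five; here it lies over that range. For a further reaction of the class: its electronic barrier plus 14.4 kcal/mol, margin 1.1 kcal/mol: enough in at least four of five counted reactions. For this reaction the sum is 21.5 kcal/mol, the computed barrier 23.8 kcal/mol: a gap of 2.3 kcal/mol, outside the margin. With the geometries unchanged, a better level, ωB97M-V/def2-TZVP, gives this step an electronic barrier of 14.2 kcal/mol.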